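`F[C:8]F.C[C:7](C)=[CH:1]C1CCCC1>>C[C:7]1(C)[C:8](F)(F)[C@H:1]1C1CCCC1`

`F[C:8]F.C[C:7](C)=[CH:1]c1ccoc1>>C[C:7]1(C)[C:8](F)(F)[C@H:1]1c1ccoc1`

One class holds both reactions shown: taken from left to right as drawn, either one is an addition of a singlet carbene to an alkene (cyclopropanation).

Same in the cyclopentyl member and the 3-furyl member: the left-hand side is two separate molecules, and one of them is the identical carbene, C8 carrying two fluorine atoms. The other molecule is an alkene with a double bond between C7 and C1. C7 carries two methyl groups; C1 carries one hydrogen and the group that varies. The right-hand side of each reaction is one molecule, built on a three-membered carbon ring. C1, C7 and C8 are the atoms of that ring. Two bonds form, in both members alike: C8-C7 and C8-C1. The double bond C7-C1 drops to a single bond, and no bond is lost outright.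

The changed group is the substituent on C1. In the cyclopentyl member it is a saturated carbon ring, joined through one ring carbon. That ring is five-membered. In the 3-furyl member it is a furan ring, also five-membered, with one oxygen atom in it, joined through a ring carbon that is two bonds from that oxygen. On both sides of each reaction the group sits directly on C1, an atom whose bonds change: an alkene carbon on the left, a carbon of the new ring on the right.

What is compared throughout is the reaction energy at B3LYP-D3(BJ)/def2-SVP in the gas phase; two reaction energies within 1.0 kcal/mol of each other are too close to call; otherwise the more negative one is named as the lower; the four numbers rest on the structures optimised at B3LYP-D3(BJ)/def2-SVP, on which the harmonic frequencies are computed at the same level; right-hand side less left-hand side, taken between the separate, relaxed molecules of the two sides: that is either member's reaction energy; free energy is meant at 298.15 K, with each molecule as an ideal gas at 1 atm; both reactions join two molecules into one; the entropy lost with the free motion of two molecules enters only the free energy, with a plus sign.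

In electronic energy, -56.5 kcal/mol is computed as the reaction energy of the cyclopentyl member, -54.0 kcal/mol as that of the 3-furyl member: a difference of 2.5 kcal/mol, and the cyclopentyl member lies lower.

The reaction energies in free energy are -39.5 kcal/mol (the cyclopentyl member) and -37.2 kcal/mol (the 3-furyl member); the cyclopentyl member's reaction energy is the lower of the two, by 2.3 kcal/mol.

On paper, the 3-furyl member's reaction forwards and the cyclopentyl member's backwards add up to an exchange, whose energy is the 3-furyl member's reaction energy less the cyclopentyl member's.

On going from electronic energy to free energy the reaction energy of the cyclopentyl member shifts by +17.0 kcal/mol, the one of the 3-furyl member by +16.8 kcal/mol; with its sign, the difference is +2.5 kcal/mol before and +2.3 kcal/mol after the change, 0.2 kcal/mol apart.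

From 79 reactions of this class 108 pairs were formed and counted: 0.3 kcal/mol is the median size of a difference's change, 16.6 kcal/mol that of a reaction energy's shift; in eight pairs out of ten the change is 0.6 kcal/mol or less; of 67 pairs with a lower member in electronic energy, that member is still the lower in free energy in 61, the other one in none, and the call is too close in 6; this pair is one of the pairs counted for the class.

If a further pair from the class is to be judged, estimate the difference in free energy by the one in electronic energy; eight times out of ten the two lie within 0.6 kcal/mol; the ranking is kept in 61 of 67 ranked pairs; single reaction energies are shifted at least twice as much, 16.6 kcal/mol against 0.3 kcal/mol in the median; whether the harmonic treatment is right in itself, these counts do not say.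

In this pair the difference changes by 0.2 kcal/mol, within the rule's 0.6 kcal/mol; in electronic energy as in free energy, the lower reaction energy belongs to the cyclopentyl member.

How often such an estimate holds was counted on some computed cases of the class; for further cases it may hold less often.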